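`Clc1ccc([C:3]#[N+:2][S-:9])cc1.c1csc([C:7]#[CH:1])c1`

I start with the bonds to make and break: C3-C7 and S9-C1 form in `Clc1ccc([C:3]#[N+:2][S-:9])cc1.c1csc([C:7]#[CH:1])c1>>Clc1ccc(-[c:3]2[n:2][s:9][cH:1][c:7]2-c2cccs2)cc1`. I find nothing that breaks outright, and every atom on the left stays joined to its neighbours on the right. On the left, N2 carries the formal plus charge and S9 the formal minus charge. C3 bears the chlorophenyl ring. C7 bears the thiophene ring, and C1 bears the hydrogen at the end of the alkyne. So the sulfur end of one partner reaches for the hydrogen-bearing alkyne carbon, and the aryl-bearing carbon reaches for the thiophene-bearing one. C3-N2 starts as a triple bond and ends inside the new ring. C7-C1 does too. The product holds a five-membered ring with nitrogen next to sulfur.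

The step drawn here, read from left to right, is a 1,3-dipolar cycloaddition of a nitrile sulfide to an alkyne.

Now the structures behind the energies. The saddle point and the minima on both sides were optimised at B3LYP-D3(BJ)/def2-SVP. Every other level here is a single point on those structures. That leaves me with plain questions. How high is the barrier at the geometry's own level? How far apart are the numbers from one level to the next? And what of the reaction energy? I fix the terms now: the level is B3LYP-D3(BJ)/def2-SVP in the gas phase and the energies are given in electronic energy, unless something else is named; a barrier is counted from the separated molecules.

I take the shifts before the barriers themselves. I begin with the one level whose name carries a different basis set. In electronic energy in the gas phase, the change from B3LYP-D3(BJ)/def2-SVP to M06-2X/def2-TZVP//B3LYP-D3(BJ)/def2-SVP raises the barrier, counted from the separated molecules, by 6.5 kcal/mol. Next come the two levels on the basis set of the geometry, one at a time. In electronic energy in the gas phase, the change from B3LYP-D3(BJ)/def2-SVP to PBE0-D3(BJ)/def2-SVP//B3LYP-D3(BJ)/def2-SVP moves the barrier, counted from the separated molecules, by 0.8 kcal/mol, which counts as about the same. I commit to that and take the remaining one. In electronic energy in the gas phase, the change from B3LYP-D3(BJ)/def2-SVP to ωB97X-D/def2-SVP//B3LYP-D3(BJ)/def2-SVP raises the barrier, counted from the separated molecules, by 4.1 kcal/mol.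

Now the barriers themselves, in the same order, with the starting point in front. The calculation gives the step a barrier in electronic energy above the separated molecules at B3LYP-D3(BJ)/def2-SVP in the gas phase that comes to 5.6 kcal/mol. The single point with the different basis set yields a barrier in electronic energy above the separated molecules at M06-2X/def2-TZVP//B3LYP-D3(BJ)/def2-SVP in the gas phase that comes to 12.1 kcal/mol. The next single point yields a barrier in electronic energy above the separated molecules at PBE0-D3(BJ)/def2-SVP//B3LYP-D3(BJ)/def2-SVP in the gas phase that comes to 4.8 kcal/mol. The last one yields a barrier in electronic energy above the separated molecules at ωB97X-D/def2-SVP//B3LYP-D3(BJ)/def2-SVP in the gas phase that comes to 9.7 kcal/mol.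

One question remains open, the reaction energy, and I keep the order of levels. For the structures as optimised, I write down a -77.9 kcal/mol reaction energy in electronic energy between the separate, relaxed molecules of the two sides at B3LYP-D3(BJ)/def2-SVP in the gas phase. The single point with the different basis set brings a -78.6 kcal/mol reaction energy in electronic energy between the separate, relaxed molecules of the two sides at M06-2X/def2-TZVP//B3LYP-D3(BJ)/def2-SVP in the gas phase. Then comes a -88.8 kcal/mol reaction energy in electronic energy between the separate, relaxed molecules of the two sides at PBE0-D3(BJ)/def2-SVP//B3LYP-D3(BJ)/def2-SVP in the gas phase. I close the list with a -85.6 kcal/mol reaction energy in electronic energy between the separate, relaxed molecules of the two sides at ωB97X-D/def2-SVP//B3LYP-D3(BJ)/def2-SVP in the gas phase.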